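Structures first. I take the dimethoxymethyl member as my drawing: `CC[C:3](=[O:6])[CH-:4][N+:1]#[C:7]C(OC)OC>>CC[c:3]1[o:6][c:7](C(OC)OC)[n:1][cH:4]1`. I read the reactant along its chain. An ethyl group sits on C3. C3 carries O6 as a carbonyl oxygen and is bonded to C4. C4 is a CH carbon, drawn with a minus sign, and it is bonded to N1. N1 is drawn with a plus sign and stands in a triple bond to C7. C7 carries the group that varies. So O6 and C7 are the two ends of this chain.

One bond forms as drawn: C7-O6. Nothing breaks as drawn. The product is drawn with a five-membered ring holding one oxygen, one nitrogen and three carbons. C7-N1 is drawn triple in the reactant and C3-O6 is drawn double. Both lie inside the new ring in the product.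

All six members share this. Only the group on C7 differs, and it stands directly on a reacting atom. The six are dimethoxymethyl, `CCC(=O)[CH-][N+]#CC(OC)OC`; 2-chlorophenyl, `CCC(=O)[CH-][N+]#Cc1ccccc1Cl`; pentafluorophenyl, `CCC(=O)[CH-][N+]#Cc1c(F)c(F)c(F)c(F)c1F`; (methoxycarbonyl)methyl, `CCC(=O)[CH-][N+]#CCC(=O)OC`; cyclopentyl, `CCC(=O)[CH-][N+]#CC1CCCC1`; and 2-methoxyphenyl, `CCC(=O)[CH-][N+]#Cc1ccccc1OC`.

I sort them by the atom bonded to C7. In three members that atom is a carbon of a benzene ring: 2-chlorophenyl, pentafluorophenyl and 2-methoxyphenyl. In 2-chlorophenyl, the ring position next to that carbon bears chlorine. In 2-methoxyphenyl, it bears a methoxy group. In pentafluorophenyl, all five remaining ring positions bear fluorine.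

In the other three members the atom on C7 is a carbon with four single bonds: dimethoxymethyl, (methoxycarbonyl)methyl and cyclopentyl. The dimethoxymethyl carbon bears two methoxy groups directly. The (methoxycarbonyl)methyl member has a methylene on C7, and the ester group stands on that methylene. The cyclopentyl carbon belongs to a saturated ring of five carbons.

Three things are open. How high is the climb to the transition state in each member? Does the reaction energy move from member to member with that climb? What does the new bond look like at the transition state?

One convention comes in here. Unless something else is named, an energy here is an electronic energy at ωB97M-V/def2-TZVP on geometries from B3LYP-D3(BJ)/def2-SVP in the gas phase and a barrier is counted from the reactant at its lowest located minimum.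

Now the climb for all six. In rising order of the barrier in electronic energy above the reactant at its lowest located minimum at ωB97M-V/def2-TZVP//B3LYP-D3(BJ)/def2-SVP in the gas phase: the 2-chlorophenyl member, 0.6 kcal/mol, and the 2-methoxyphenyl member, 0.6 kcal/mol, and the cyclopentyl member, 0.8 kcal/mol, and the pentafluorophenyl member, 1.1 kcal/mol, and the (methoxycarbonyl)methyl member, 1.6 kcal/mol, about the same; the dimethoxymethyl member, 3.3 kcal/mol. Across the series the calculation finds a range of 2.7 kcal/mol between the lowest and the highest value of the barrier in electronic energy above the reactant at its lowest located minimum at ωB97M-V/def2-TZVP//B3LYP-D3(BJ)/def2-SVP in the gas phase in the series.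

Now the reaction energy. I begin with the three carbons that have four single bonds. I start with a reaction energy of -47.0 kcal/mol in electronic energy between the reactant and the product, each at its lowest located minimum at ωB97M-V/def2-TZVP//B3LYP-D3(BJ)/def2-SVP in the gas phase for the dimethoxymethyl member. Then I note a reaction energy of -49.1 kcal/mol in electronic energy between the reactant and the product, each at its lowest located minimum at ωB97M-V/def2-TZVP//B3LYP-D3(BJ)/def2-SVP in the gas phase for the (methoxycarbonyl)methyl member. The third is a reaction energy of -46.3 kcal/mol in electronic energy between the reactant and the product, each at its lowest located minimum at ωB97M-V/def2-TZVP//B3LYP-D3(BJ)/def2-SVP in the gas phase for the cyclopentyl member.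

Over to the benzene rings. Here I find a reaction energy of -46.0 kcal/mol in electronic energy between the reactant and the product, each at its lowest located minimum at ωB97M-V/def2-TZVP//B3LYP-D3(BJ)/def2-SVP in the gas phase for the 2-chlorophenyl member. Beside it I set a reaction energy of -47.0 kcal/mol in electronic energy between the reactant and the product, each at its lowest located minimum at ωB97M-V/def2-TZVP//B3LYP-D3(BJ)/def2-SVP in the gas phase for the pentafluorophenyl member. The third is a reaction energy of -45.2 kcal/mol in electronic energy between the reactant and the product, each at its lowest located minimum at ωB97M-V/def2-TZVP//B3LYP-D3(BJ)/def2-SVP in the gas phase for the 2-methoxyphenyl member.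

Now the new bond. How far apart are its two atoms at the transition state? The calculation has C7-O6 at 2.38 Å at the transition state of the dimethoxymethyl member, C7-O6 at 2.48 Å at the transition state of the 2-chlorophenyl member and C7-O6 at 2.37 Å at the transition state of the pentafluorophenyl member. The remaining three show C7-O6 at 2.41 Å at the transition state of the (methoxycarbonyl)methyl member, C7-O6 at 2.55 Å at the transition state of the cyclopentyl member and C7-O6 at 2.49 Å at the transition state of the 2-methoxyphenyl member.

Distance is one measure. Bond order is the other, and I want it for the same six structures. The bond orders are of Wiberg's kind, in the IAO basis, at B3LYP-D3(BJ)/def2-SVP. C7-O6 has made 15% of its change in bond order at the transition state of the dimethoxymethyl member; C7-O6 has made 11% of its change in bond order at the transition state of the 2-chlorophenyl member; C7-O6 has made 14% of its change in bond order at the transition state of the pentafluorophenyl member. In the remaining three, C7-O6 has made 13% of its change in bond order at the transition state of the (methoxycarbonyl)methyl member; C7-O6 has made 9% of its change in bond order at the transition state of the cyclopentyl member; C7-O6 has made 11% of its change in bond order at the transition state of the 2-methoxyphenyl member.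

Where does that put the saddle point on the path? The transition state is early in all six members.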